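The bonds that have to change in `CC(C)(C)[C+]([CH:7]=[CH2:1])/[CH:9]=[CH:5]/Cl>>CC(C)(C)C1=[CH:9][C@@H:5](Cl)[CH2:1][CH+:7]1` are four: C1-C5 forms, C1-C7 drops to a single bond, C9-C5 drops to a single bond, and the bond from C9 to the carbon holding the tert-butyl group rises to a double bond. The step drawn here, read from left to right, is a 4 pi electrocyclic ring closure of a pentadienyl cation.

The reactant is an open-chain cation. Its formal positive charge is drawn on a central carbon that carries no label, and that carbon holds three groups: a tert-butyl group, a vinyl arm made of C7 and C1, and a chlorine-bearing arm made of C9 and C5. Read along the chain, the five carbons run C1, C7, the central carbon, C9, C5. C1 is one end of the chain: a methylene carbon with two hydrogens and no substituent. C5 is the other end, and it carries one hydrogen and the chlorine. The alkene of that arm is drawn trans, with the chlorine and the central carbon on opposite sides of it. C7 and C9 each carry one hydrogen and stand directly beside the central carbon, so the tert-butyl group is attached to the carbon between them.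

The product is a cyclic cation with five carbons in its ring. Going round it, the order is C1, C5, C9, the carbon holding the tert-butyl group, C7, and back to C1. In the drawn product the one remaining double bond joins C9 to the carbon holding the tert-butyl group, and the positive charge is now drawn on C7, which keeps its one hydrogen. C5 is a saturated carbon with four different neighbours, namely hydrogen, chlorine, C9 and C1, and the product is drawn with one definite configuration at that centre. C1 stays a methylene, now flanked by C5 and C7. The tert-butyl group stays on its carbon and the chlorine stays on C5. Reactant and product are isomers, each with one positive charge. The step ties the methylene end of the chain to the chlorine-bearing end.

Energies are electronic, at B3LYP-D3(BJ)/def2-SVP in the gas phase, counted from the minimum at the reactant end of the path; how far a bond has come means the share made of its change in Wiberg bond order between the path's two ends. The step has a barrier of 10.8 kcal/mol and a reaction energy of -7.0 kcal/mol. The saddle point in numbers: C1-C5 2.10 Å (bond order 0.43).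

The 180 steps of its class, computed alike, have a median of 29% for how far the forming bond has come at the saddle point, and eight of ten lie between 21% and 43%; here it is 40%: this step lies inside that span. Cut in two at their median reaction energy, -21.1 kcal/mol, these steps part so: the more downhill half has its saddle points at a median of 25%, the other half at 38%: in this class the bonds have come less far at the saddle points of the more downhill steps; this step is of the less downhill half. Three classes computed alike, in the order of their median reaction energies, each with that median and with the median of how far the bonds have come at its saddle points: 229 steps of the kind a 1,3-dipolar cycloaddition of a nitrone to an alkyne: -43.2 kcal/mol, 31%; this step's own class, 180 steps: -21.1 kcal/mol, 29%; 135 steps of the kind a 1,3-borotropic shift of an allylboron compound: +4.5 kcal/mol, 54%. A next step of this step's class has 14 points to allow for around the class's median: eight of ten or more of its steps keep within that; less far the more downhill that next step is.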